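In `[cH:6]1[cH:1][n:3][n:8][cH:10][n:11]1.C[Se][CH:9]=[CH2:4]>>C[Se][C@H:9]1[C@H:1]2[CH:6]=[N:11][C@H:10]([N:8]=[N:3]2)[CH2:4]1`, C1-C9 and C10-C4 are the two bonds that form. As drawn, from left to right, this step is a Diels-Alder reaction of an azine with an alkene. The azine on the left is a six-membered ring of three carbons and three nitrogens, with one hydrogen on each carbon. N3 and N8 are neighbours, and N11 stands between C10 and C6. C1 lies between C6 and N3, and C10 lies between N8 and N11. The alkene carries a selenium atom on C9, and that selenium bears a methyl group; C9 also has one hydrogen, and C4 is a methylene end. The product is one bicyclic molecule with C1 and C10 as its bridgeheads, joined by three bridges: N3 and N8, C6 and N11, C9 and C4. No bond breaks outright as drawn. C9-C4 drops to a single bond. N3-N8 rises to a double bond. C6-N11 rises to a double bond. Each of C1-N3, N8-C10, C6-C1 and C10-N11 drops to a single bond. C1, C9 and C10 are drawn as stereocentres in the product. All energies are electronic energies in the gas phase; the two levels differ in how the energy is computed, not in the structures: the geometries are those of B3LYP-D3(BJ)/def2-SVP; a reaction energy is the difference between the separate, relaxed molecules of the two sides. This step's reaction energy is -15.0 kcal/mol at B3LYP-D3(BJ)/def2-SVP and -10.0 kcal/mol at B3LYP-D3(BJ)/def2-TZVP, a shift of +5.0 kcal/mol. Over 586 counted steps of this class, the median shift is +6.0 kcal/mol, with eight of ten between +5.1 kcal/mol and +7.5 kcal/mol; this step, one of those counted, lies under that span. On a further step of the class, the reaction energy at B3LYP-D3(BJ)/def2-TZVP is estimated as the one at B3LYP-D3(BJ)/def2-SVP plus 6.0 kcal/mol, give or take 1.5 kcal/mol, that span's farthest reach from its median; it is the shift's spread that the margin measures: how near either level comes to the true value is another matter. Worked on this step, -15.0 kcal/mol plus 6.0 kcal/mol makes -9.0 kcal/mol, against -10.0 kcal/mol at B3LYP-D3(BJ)/def2-TZVP, a gap of 1.0 kcal/mol, inside the margin; a step beyond the span's end nearer the median can still lie inside the margin, which is the span's longer side. B3LYP-D3(BJ)/def2-TZVP puts this step's reaction energy too high: on the same geometries ωB97M-V/def2-TZVP gives -18.3 kcal/mol.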